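How even is the saddle point of this reaction? On the board we have `Cl[C:13]1=[CH:8][CH2:10][CH2:12][CH:5]=[CH:9]1.[CH2:1]=[CH2:11]>>Cl[c:13]1[cH:8][cH:10][cH:12][cH:5][cH:9]1.[CH3:1][CH3:11]`. As drawn, from left to right, this step is a transfer of two hydrogens from a dihydroarene to an alkene, drawn as one step. Partner A is `Cl[C:13]1=[CH:8][CH2:10][CH2:12][CH:5]=[CH:9]1`, which bears C5, H12, H10, C8, C9, C10, C12 and C13, and partner B is `[CH2:1]=[CH2:11]`, which bears C1 and C11.

Let us read the drawing slowly. The six-membered ring of partner A carries chlorine on C13, and C10 and C12 are its two neighbouring saturated carbons, each holding one of the hydrogens that moves. Two bonds have to form, H10-C1 and H12-C11, and two have to break, H10-C10 and C12-H12. On partner B, C1-C11 drops to a single bond. Now look at the chlorine: C13 lies two bonds from C10 and three bonds from C12, so the two departing hydrogens differ as drawn. Does that difference show up in the two transfers? And does either partner hand charge to the other?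

We go to the transition state. The optimised structure has H10-C1 at 1.46 Å and H12-C11 at 1.47 Å and H10-C10 at 1.30 Å and C12-H12 at 1.30 Å at the transition state. For scale, we set beside these H10-C10 at 1.11 Å at the reactant end of the path and C12-H12 at 1.10 Å. The new bonds end up as H10-C1 at 1.10 Å at the product end of the path and H12-C11 at 1.10 Å.

To follow the bonds we need a yardstick: charges are IAO charges and bond orders are Wiberg bond orders in the IAO basis, at B3LYP-D3(BJ)/def2-SVP. How far has each bond come? At the transition state, H10-C1 and H12-C11 are about equally far along, and C12-H12 and H10-C10 are about equally far along at the transition state. On the breaking side, the bond order of H10-C10 at the transition state, 0.55, and that of C12-H12, 0.55, are about the same. Along the path H10-C1 and H12-C11 change together, and along the path C12-H12 and H10-C10 change together. Where does this point lie between the two ends? On average the four forming and breaking bonds stand at 40% of their change in bond order at the transition state, and this is a central transition state. The path runs in one stage, with a synchronicity of 0.98 at the transition state.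

As for the charge, partner A has given up 0.09 e of charge at the transition state, and partner B has taken up 0.09 e of charge at the transition state.

Now for the height of the climb. The level is ωB97X-D/def2-SVP//B3LYP-D3(BJ)/def2-SVP in the gas phase and the energies are given in enthalpy, unless something else is named; a barrier is counted from the separated molecules. The climb comes out as a 24.2 kcal/mol barrier in enthalpy above the separated molecules at ωB97X-D/def2-SVP//B3LYP-D3(BJ)/def2-SVP in the gas phase. And where does the step end? The step closes with a -41.6 kcal/mol reaction energy in enthalpy between the separate, relaxed molecules of the two sides at ωB97X-D/def2-SVP//B3LYP-D3(BJ)/def2-SVP in the gas phase.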